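`O=[N+]([O-])c1ccc([CH2:11]/[CH:6]=[CH:2]\[CH:4]=[CH:1]/[CH:3]=[CH2:9])cc1>>O=[N+]([O-])c1ccc(/[CH:11]=[CH:6]/[CH:2]=[CH:4]\[CH:1]=[CH:3]/[CH3:9])cc1`

`NC(=O)[CH2:11]/[CH:6]=[CH:2]\[CH:4]=[CH:1]/[CH:3]=[CH2:9]>>NC(=O)/[CH:11]=[CH:6]/[CH:2]=[CH:4]\[CH:1]=[CH:3]/[CH3:9]`

The pair shown is made of two reactions of a single class: from left to right as drawn, a [1,7]-sigmatropic hydrogen shift each time.

The one change between the two reactions is the group on C11: a nitro-substituted benzene ring in the 4-nitrophenyl member, a carbamoyl group in the carbamoyl member. The left-hand side of each reaction is an open chain of seven carbons, running C11, C6, C2, C4, C1, C3, C9. There C11 is a methylene carbon that carries H11 and the group, and C9 is a terminal methylene. The right-hand side of each is an isomer with the same chain: the former H11 stands on C9, now a methyl end, and C11 carries the group and one hydrogen.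

The right-hand side has the H11-C9 bond, which the left-hand side lacks, and H11-C11 is gone. C11-C6 rises to a double bond, and so do C2-C4 and C1-C3. C6-C2 drops to a single bond, and so do C4-C1 and C3-C9. All of this is the same in both members.

The group stands on C11 on both sides, and so on an atom whose bonds change. In the 4-nitrophenyl member a ring carbon is bonded to C11, and the nitro group sits further off, on the ring carbon opposite. In the carbamoyl member the carbonyl carbon is bonded to C11, and it bears the oxygen and the amino nitrogen.

Lower means further towards the negative; at 1.0 kcal/mol or less apart, two reaction energies are too close to call; reactants and products keep the structures optimised at B3LYP-D3(BJ)/def2-SVP, at whichever level their energy is computed; neither the kind of energy nor the medium changes: each number is an electronic reaction energy in the gas phase; either member's reaction energy is a difference between the reactant and the product, each at its lowest located minimum: right-hand side less left-hand side.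

At B3LYP/def2-SVP the 4-nitrophenyl member shows a reaction energy of -9.1 kcal/mol, the carbamoyl member one of -6.4 kcal/mol: a difference of 2.7 kcal/mol, and the 4-nitrophenyl member lies lower.

For the reaction energy at B3LYP-D3(BJ)/def2-SVP the calculation returns -8.1 kcal/mol for the 4-nitrophenyl member and -5.1 kcal/mol for the carbamoyl member; the difference comes to 3.0 kcal/mol, and the lower value belongs to the 4-nitrophenyl member.

Run the carbamoyl member's reaction forwards and the 4-nitrophenyl member's backwards, on paper: the energy of that exchange is the carbamoyl member's reaction energy less the 4-nitrophenyl member's.

The 4-nitrophenyl member's reaction energy shifts by +1.0 kcal/mol between B3LYP/def2-SVP and B3LYP-D3(BJ)/def2-SVP; the carbamoyl member's shifts by +1.3 kcal/mol; the difference between the two changes by 0.3 kcal/mol, from +2.7 kcal/mol to +3.0 kcal/mol.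

For this class the count runs over 164 pairs, which draw on 66 reactions: this change of level shifts a reaction energy by 1.1 kcal/mol and the difference within a pair by 0.3 kcal/mol, median sizes; in eight pairs out of ten the difference changes by at most 0.7 kcal/mol; 92 pairs can be ranked at B3LYP/def2-SVP, and at B3LYP-D3(BJ)/def2-SVP the ranking is unchanged in 82, reversed in none and lost, as too close, in 10; this pair is part of that count.

Given a further pair from this class, no correction is applied: the difference at B3LYP/def2-SVP is taken over at B3LYP-D3(BJ)/def2-SVP, and eight times out of ten that misses by 0.7 kcal/mol or less; of the 92 ranked pairs the ranking survives in 82; one reaction energy alone shifts by 1.1 kcal/mol in the median, at least double the 0.3 kcal/mol of a difference; the counts compare one setting with the other and give no verdict on either level.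

This pair's own difference changes by 0.3 kcal/mol between the two settings, within the rule's 0.7 kcal/mol; and the 4-nitrophenyl member keeps the lower reaction energy from B3LYP/def2-SVP to B3LYP-D3(BJ)/def2-SVP.

How often such an estimate holds was counted on some computed cases of the class; for further cases it may hold less often.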